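What does exchanging the trimethylsiloxy group of `CO[C:5]1=[C:8](O[Si](C)(C)C)[CH2:3][C:4](=O)[O:9][CH2:2]1` for the oxazol-2-yl group of `COC1=C(c2ncco2)CC(=O)OC1` do to the loss of carbon dioxide from the ring?

Two bonds have to break, C3-C4 and C2-O9. Around the ring, C3-C8 and C5-C2 each rise to a double bond, C8-C5 drops to a single bond, and O9-C4 rises to a double bond in the carbon dioxide that leaves. The labelled step for the first member is `CO[C:5]1=[C:8](O[Si](C)(C)C)[CH2:3][C:4](=O)[O:9][CH2:2]1>>CO[C:5]([C:8](O[Si](C)(C)C)=[CH2:3])=[CH2:2].O=[C:4]=[O:9]`. Each member ends as carbon dioxide and a diene, `[CH2:2]=[C:5](OC)[C:8](=[CH2:3])O[Si](C)(C)C` or `[CH2:2]=[C:5](OC)[C:8](=[CH2:3])c1ncco1`, with the group still on C8.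

The changed group stands on C8, an atom at which two bonds change order while the group itself stays attached. C8 is also the neighbour of C3, one end of the breaking C3-C4, and C5 stands between C8 and C2-O9. How high is the barrier in each member? How far have the two breaking bonds come at each transition state? Where do the charges on the reacting atoms and the evenness of the change differ?

For the energies, barriers are counted from the reactant at its lowest located minimum; unless something else is named they are given in electronic energy, in the gas phase, at ωB97M-V/def2-TZVP//B3LYP-D3(BJ)/def2-SVP. In the calculation, going from the trimethylsiloxy member to the oxazol-2-yl member raises the barrier in electronic energy above the reactant at its lowest located minimum at ωB97M-V/def2-TZVP//B3LYP-D3(BJ)/def2-SVP in the gas phase by 12.1 kcal/mol, from 36.6 kcal/mol to 48.7 kcal/mol.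

For the bonds and atoms, by bond order is meant the Wiberg bond order in the IAO basis, by charge the IAO charge, at B3LYP-D3(BJ)/def2-SVP. How far has the step come at each saddle point? The two breaking bonds have made 45% of their change in bond order on average at the transition state of the trimethylsiloxy member, and the two breaking bonds have made 50% of their change in bond order on average at the transition state of the oxazol-2-yl member. The transition state is central in both members. Which of the two breaking bonds has come further in each member? C2-O9 is further along than C3-C4 at the transition state of the trimethylsiloxy member, and at the transition state of the oxazol-2-yl member, C2-O9 is further along than C3-C4.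

C3 stands beside the group on C8, and the calculation finds that the charge on C3 at the transition state of the trimethylsiloxy member, -0.33 e, is more negative than that at the transition state of the oxazol-2-yl member, -0.30 e. O9 is the atom that parts from C2, and for it the charge on O9 at the transition state of the oxazol-2-yl member, -0.44 e, is more positive than that at the transition state of the trimethylsiloxy member, -0.47 e. The two members are about the same in the charge on C2 and the charge on C4, all at the transition state.

How evenly do the bonds change? The synchronicity at the transition state of the oxazol-2-yl member, 0.58, is larger than that at the transition state of the trimethylsiloxy member, 0.48.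

Where does the step end? The reaction energy in electronic energy between the separate, relaxed molecules of the two sides at ωB97M-V/def2-TZVP//B3LYP-D3(BJ)/def2-SVP in the gas phase for the trimethylsiloxy member, -3.7 kcal/mol, is lower than that for the oxazol-2-yl member, -1.3 kcal/mol.

A second pair of barriers stands beside the first: the barrier in electronic energy above the reactant at its lowest located minimum at B3LYP-D3(BJ)/def2-SVP in the gas phase for the trimethylsiloxy member, 30.8 kcal/mol, is lower than that for the oxazol-2-yl member, 42.0 kcal/mol.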